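`C=CCn1c2ccc[n:1][c:6]2[n:7](-[c:5]2[c:4]([CH3:2])c(Cl)cc[cH:8]2)[c:9]1=[O:10]`

A: The part that moves is the N7-C5 bond, one single bond between two ring systems in `C=CCn1c2ccc[n:1][c:6]2[n:7](-[c:5]2[c:4]([CH3:2])c(Cl)cc[cH:8]2)[c:9]1=[O:10]`.

B: Both energies and geometries were produced by a neural network potential named OrbMol v2.

A: Start and end are drawn alike, and every bond stays in place. Walk me round the drawing first. What hangs on each end of that bond?

B: At N7 sits a five-membered ring fused to a six-membered ring. In the five-membered ring, N7 lies between C6 and C9, C9 carries O10, and a second nitrogen carries an allyl group. The six-membered ring holds N1, bonded to C6. At C5 sits a benzene ring, with a chlorine on the carbon next to C4.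

A: And the atoms flanking the axis?

B: Of the four atoms beside the axis, C4 bears a methyl group, C8 bears a hydrogen, C6 belongs to a fused ring and C9 bears a carbonyl oxygen.

A: What does a full turn about this bond have to include?

B: What happens here is the passage of two joined aromatic rings through one plane.

A: Which atoms meet on the way through?

B: Going through the plane brings C6 past C8 and C9 past C4.

A: And the other way through?

B: The passage with C6 facing C4 was not computed.

A: That leaves one route to follow. Four atoms stand out: N1, O10, H2 (a hydrogen on C2) and H8 (the hydrogen on C8). How far do the rings turn, and how tight do the two meetings get?

B: Take the rings first. The angle between the two ring planes reads 8° in the transition structure, against about 60° at the start and about 60° at the end. At the transition state the torsion C6-N7-C5-C4 comes to 170°. Now the meetings. At the saddle point, where C6 meets C8, N1···H8 is down to 1.97 Å. At the saddle point, where C9 meets C4, O10···H2 is down to 2.17 Å.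

A: What gives way at the axis?

B: N7-C5 moves from 1.42 Å through 1.46 Å at the saddle to 1.42 Å. The angle C9-N7-C5 is 124° at the start, 128° at the saddle point and 124° at the end.

A: How large is the barrier, and where is it counted from?

B: Gas-phase electronic energy is meant, measured from the first minimum. The passage costs a climb of 20.5 kcal/mol to the saddle point. The barrier belongs to a single initial conformer.

A: Do the start and the end differ in energy?

B: The end minus the start comes to 0.0 kcal/mol, and the two count as level.

A: What was that model trained to reproduce?

B: The potential imitates ωB97M-V/def2-TZVPD.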